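The ring of atoms in which the bonds change has six members at the saddle point of this step: `C[Si](C)(C)O[C:4]1=[CH:3]C[CH:1]=[CH:9]1.N#C[C:2]#[CH:5]>>C[Si](C)(C)O[C:4]1=[CH:9][C@H:1]2C[C@@H:3]1[CH:5]=[C:2]2C#N`. As drawn, from left to right, this step is a Diels-Alder reaction with an alkyne as the dienophile.

Which bonds have to change? On the left, C3 and C1 are the ends of a four-carbon unit within the five-membered ring, and C5 and C2 are the two carbons of the triple bond. C3-C5 and C1-C2 are the two new bonds. C4-C9 rises to a double bond. C3-C4 drops to a single bond, and C9-C1 drops to a single bond. C5-C2 is drawn triple on the left and double on the right.

Where do the groups stand? The trimethylsilyloxy group sits on C4 and the cyano group on C2, while C5 carries a hydrogen. The methylene carbon stays bonded to C1 and to C3, and in the product it bridges those two atoms.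

Where do the structures come from? The saddle point and the minima on both sides were optimised at B3LYP-D3(BJ)/def2-SVP in the gas phase. Each of the other two levels is a single point on those geometries. Two questions are open: how far does each of those levels stand from the geometry's own level, and how high is the barrier at each? What follows is electronic energy at B3LYP-D3(BJ)/def2-SVP in the gas phase, with each barrier counted from the separated molecules, wherever nothing else is named.

What does the first single point do to the barrier? From B3LYP-D3(BJ)/def2-SVP to M06-2X/6-311+G(d,p)//B3LYP-D3(BJ)/def2-SVP the barrier, counted from the separated molecules, rises by 5.9 kcal/mol; both barriers are in electronic energy in the gas phase.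

And the second single point? From B3LYP-D3(BJ)/def2-SVP to ωB97X-D/def2-SVP//B3LYP-D3(BJ)/def2-SVP the barrier, counted from the separated molecules, rises by 4.3 kcal/mol; both barriers are in electronic energy in the gas phase.

How high, then, is the barrier at each level, taken in the same order? The optimised structures themselves give the step a barrier that comes to 7.1 kcal/mol in electronic energy above the separated molecules at B3LYP-D3(BJ)/def2-SVP in the gas phase. The next single point gives a barrier that comes to 13.0 kcal/mol in electronic energy above the separated molecules at M06-2X/6-311+G(d,p)//B3LYP-D3(BJ)/def2-SVP in the gas phase. The remaining level gives a barrier that comes to 11.4 kcal/mol in electronic energy above the separated molecules at ωB97X-D/def2-SVP//B3LYP-D3(BJ)/def2-SVP in the gas phase.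

What about the two ends of the step, the separate molecules on each side? The step has a reaction energy that comes to -40.1 kcal/mol in electronic energy between the separate, relaxed molecules of the two sides at B3LYP-D3(BJ)/def2-SVP in the gas phase. The next single point gives a reaction energy that comes to -39.2 kcal/mol in electronic energy between the separate, relaxed molecules of the two sides at M06-2X/6-311+G(d,p)//B3LYP-D3(BJ)/def2-SVP in the gas phase. The remaining level gives a reaction energy that comes to -46.4 kcal/mol in electronic energy between the separate, relaxed molecules of the two sides at ωB97X-D/def2-SVP//B3LYP-D3(BJ)/def2-SVP in the gas phase.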